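Notes to self on one step: `C[C:2](=[CH2:8])[NH2:3].C/[N:7]=[CH:5]\C>>[H]/[N:3]=[C:2](\C)[CH2:8][N:7](C)[CH2:5]C`.

The forecaster thought of this as an ene-type group transfer between an enamine component and an imine enophile. Partner A is `[CH2:8]=[C:2](C)[NH2:3]`, which bears C2, N3, H3 and C8, and partner B is `C/[CH:5]=[N:7]\C`, which bears C5 and N7. Reading the drawing atom by atom: C2 carries a methyl group, N3 and the methylene end C8, while N7 and C5 each carry a methyl group. The product side has N7 bonded to C8 and C5, with a new hydrogen on C5, and N3 sits on C2 as the imine nitrogen. So N3-H3 breaks, C5-H3 forms, N7-C8 forms, C2-N3 rises to a double bond, and C2-C8 and C5-N7 each drop to a single bond. C2, N3, H3, C5, N7 and C8 make up the closed cycle of the transition state, a ring of six atoms.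

The forecaster reasoned that C8 was the nucleophilic end of partner A. It reasoned that C8 should seek the electron-poor end of partner B. It thought the electrophilic site of an imine lay on carbon. It concluded that C8 bonding to N7 was the less favoured sense of polarization. The methyl on C5 was thought to weaken the imine slightly as an acceptor. The forecaster judged that the methyl on N7 would hinder the approach of C8. From this the forecaster expected a barrier above those of concerted ene reactions of activated partners.

For the geometry, the hydrogen transfer should be the easiest component to advance, so N3-H3 was expected to be appreciably stretched. The forecaster reasoned that N7-C8 would form at a long separation, since a carbon-nitrogen bond closing in a six-membered ring would tolerate long distances at the saddle point. The forecaster assumed a step close to thermoneutral, with one imine formed as another was consumed. It expected a central transition state because the hydrogen would be partly transferred while the heavy-atom bond stayed long.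

On to the calculation. Barriers are counted from the complex of the two partners; unless something else is named they are given in electronic energy, in the gas phase, at ωB97M-V/def2-TZVP//B3LYP-D3(BJ)/def2-SVP. The path has a single stage, and the saddle point on it carries a single imaginary frequency of 1461i cm-1. Start with the two ends of the path, which come to a -11.7 kcal/mol reaction energy in electronic energy between the minima at the two ends of the path at ωB97M-V/def2-TZVP//B3LYP-D3(BJ)/def2-SVP in the gas phase. At this level, the step is more exothermic than the near-thermoneutral one the forecaster assumed.

How high is the climb? The computed answer is a barrier in electronic energy above the complex of the two partners at ωB97M-V/def2-TZVP//B3LYP-D3(BJ)/def2-SVP in the gas phase that comes to 51.4 kcal/mol. The blind forecast of 33.0 kcal/mol for the barrier in electronic energy above the complex of the two partners at ωB97M-V/def2-TZVP//B3LYP-D3(BJ)/def2-SVP in the gas phase came out 18.4 kcal/mol too low.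

Next, the geometry of the ring. The new carbon-nitrogen bond ends up as N7-C8 measuring 1.46 Å at the product end of the path, and the optimised saddle point has N7-C8 measuring 2.00 Å at the transition state. The forecast of 2.00 Å for N7-C8 came out exactly right, which counts as a hit.

Now the hydrogen on its way across. The bond to nitrogen starts as N3-H3 measuring 1.01 Å at the reactant end of the path, and the saddle point has N3-H3 measuring 1.26 Å at the transition state. The forecast of 1.30 Å for N3-H3 came out 0.04 Å too long, which counts as a hit.

The receiving end of that transfer shows C5-H3 measuring 1.39 Å, and the finished bond is C5-H3 measuring 1.10 Å at the product end of the path.

Which atoms carry the motion over the top? Of the stretching of the three forming and breaking bonds in the imaginary mode, C5-H3 makes up 53%. Of the stretching of the three forming and breaking bonds in the imaginary mode, N3-H3 makes up 46%. Of the stretching of the three forming and breaking bonds in the imaginary mode, N7-C8 makes up 1%.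

Lengths of different bonds are hard to put on one scale, so I switch to bond orders and charges. The charges are IAO charges and the bond orders are of Wiberg's kind, in the IAO basis, at B3LYP-D3(BJ)/def2-SVP. The three bonds that form or break come with a C5-H3 bond order of 0.42 at the transition state, an N7-C8 bond order of 0.51 and an N3-H3 bond order of 0.49. The remaining bonds of the ring show a C2-N3 bond order of 1.44, a C2-C8 bond order of 1.35 and a C5-N7 bond order of 1.33.

What about the flow of electrons between the two molecules? For the frontier orbitals, the gap from the HOMO of partner A to the LUMO of partner B at B3LYP-D3(BJ)/def2-SVP, 5.4 eV, is smaller than the gap from the HOMO of partner B to the LUMO of partner A at B3LYP-D3(BJ)/def2-SVP, 7.5 eV. Across the ring, partner A has given up 0.19 e of charge at the transition state, and partner B has taken up 0.19 e of charge at the transition state.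

How far has each bond come on its own scale? C5-H3 stands at 44% of its change in bond order at the transition state. N7-C8 stands at 51% of its change in bond order. N3-H3 stands at 47% of its change in bond order. On average the three forming and breaking bonds stand at 47% of their change in bond order, and the step has a synchronicity of 0.96 at the transition state.

Concerning the place of the saddle point along the path, the blind forecast that the transition state would be central holds: the transition state is central.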